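`FC(F)(F)c1cc[c:9]2c(c1)[c:6]([C:4](=[O:2])[O-:1])[n:8][o:10]2`

Two bonds have to break in this step, C4-C6 and N8-O10, and the drawing marks no bond as newly formed. The reaction as drawn is `FC(F)(F)c1cc[c:9]2c(c1)[c:6]([C:4](=[O:2])[O-:1])[n:8][o:10]2>>[O:2]=[C:4]=[O:1].FC(F)(F)c1cc[c:9]([O-:10])c([C:6]#[N:8])c1`.

On the left stands a single anion built from two fused rings, a five-membered ring and a six-membered benzene ring, with a trifluoromethyl group on the six-membered ring. In the ring that holds the nitrogen, C6 is bonded to N8, N8 to O10 and O10 to C9. C6 also carries the carboxylate group: C4 is bonded to O1 and O2, and the formal negative charge stands on O1. On the right stand two species. Carbon dioxide holds C4 between O1 and O2. The other species is an anion in which C6 and N8 make up a cyano group, and O10, still bonded to C9, bears the formal negative charge. The trifluoromethyl group appears on both sides. Breaking C4-C6 separates the carboxylate carbon from the ring system, and breaking N8-O10 leaves the nitrogen ring open.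

As drawn, from left to right, this step is a Kemp decarboxylation, in which a 1,2-benzisoxazole-3-carboxylate loses carbon dioxide in one step as the N-O bond breaks.

The calculation follows this change along a path. Energies are given in electronic energy at B3LYP-D3(BJ)/ma-def2-SVP (with p functions on hydrogen) in a conductor-like polarizable continuum model of acetonitrile, unless something else is named, and a barrier is counted from the minimum at the reactant end of the path; the geometries were optimised in that medium too. The bond orders are of Wiberg's kind, in the IAO basis. The path runs in one stage.

The bonds to look at along the path are C4-C6 and N8-O10. 4% into the stretch of the path in which the bonds change, the electronic energy at B3LYP-D3(BJ)/ma-def2-SVP (with p functions on hydrogen) in a conductor-like polarizable continuum model of acetonitrile stands at 4.2 kcal/mol above the minimum at the reactant end of the path; C4-C6 is 1.56 Å long (bond order 0.87), N8-O10 is 1.49 Å long (0.96).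

Where does the transition state lie? The transition state lies at 54% of the stretch of the path in which the bonds change.

How high does it stand? The climb to it comes out as a barrier in electronic energy above the minimum at the reactant end of the path at B3LYP-D3(BJ)/ma-def2-SVP (with p functions on hydrogen) in a conductor-like polarizable continuum model of acetonitrile that comes to 18.7 kcal/mol. Beside it stands a barrier in electronic energy above the minimum at the reactant end of the path at ωB97M-V/def2-TZVP//B3LYP-D3(BJ)/ma-def2-SVP (with p functions on hydrogen) in a conductor-like polarizable continuum model of acetonitrile that comes to 26.6 kcal/mol.

The bonds to look at there are again C4-C6 and N8-O10. 54% into the stretch of the path in which the bonds change, the electronic energy at B3LYP-D3(BJ)/ma-def2-SVP (with p functions on hydrogen) in a conductor-like polarizable continuum model of acetonitrile stands at 18.7 kcal/mol above the minimum at the reactant end of the path; C4-C6 is 1.79 Å long (bond order 0.52), N8-O10 is 2.09 Å long (0.37). At 54% of that stretch the path is not yet at its end: the energy there lies 45.3 kcal/mol above the minimum at the product end of the path. The calculation gives a -26.6 kcal/mol reaction energy in electronic energy between the minima at the two ends of the path at B3LYP-D3(BJ)/ma-def2-SVP (with p functions on hydrogen) in a conductor-like polarizable continuum model of acetonitrile.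

Do C4-C6 and N8-O10 change together or one after the other? Along the path N8-O10 changes before C4-C6.

At which places on the stretch does each bond reach the middle of its change? N8-O10 reaches half of its change at 42% of the stretch of the path in which the bonds change, and C4-C6 reaches half of its change at 58% of that stretch.

And how do the two bonds stand against each other at the saddle point? At the transition state, N8-O10 is further along than C4-C6.

How far have they come on average by then? The two breaking bonds have made 55% of their change in bond order at the transition state, on average: by that measure (under 40% early, over 60% late) it is central; where it lies on the way, in per cent of the stretch, is another measure.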